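Which groups sit on or next to the reacting atoms in `COC(=O)[C:6]1=[CH:9][C@H:2]2[C@@H](C(N)=O)C[C@@H:3]1[O:5][C:7]2=O>>COC(=O)[C:6]1=[CH:3]C[C@H](C(N)=O)[CH:2]=[CH:9]1.O=[C:7]=[O:5]`? C6 carries the methyl ester group and is bonded to C3 and to C9. C3 holds O5, C6, a methylene carbon and one hydrogen. C2 holds C7, C9, one hydrogen and the ring carbon that bears the primary amide group. C9 carries one hydrogen. The ester group therefore stands one bond away from C3, and the amide group stands one bond away from C2.

How are these atoms tied together in the reactant? C2 and C3 are the two bridgeheads, and three bridges of two atoms each link them. One bridge is C9 and C6, with a double bond between them. One is C7 and O5, where C7 is a carbonyl carbon. The third is the amide-bearing carbon and the methylene carbon. The ring through C2, C7, O5, C3, C6 and C9 has six members. The reactant has three stereocentres: C2, C3 and the amide-bearing carbon.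

As drawn, from left to right, this step is a retro-Diels-Alder loss of carbon dioxide from the bicyclic adduct of a 2-pyrone and an alkene.

Which bonds break? Two do: C2-C7 and C3-O5. Both tie the bridge of C7 and O5 to a bridgehead. Once they are gone, C7 and O5 leave with the carbonyl oxygen as carbon dioxide, `O=C=O`.

What becomes of the bonds that stay? O5-C7 rises to a double bond. C2-C9 rises to a double bond, and C6-C3 does too. C9-C6 drops to a single bond. No pair of atoms that stood unbonded in the reactant becomes bonded.

What is left behind? The product `COC(=O)[C:6]1=[CH:3]C[C@H](C(N)=O)[CH:2]=[CH:9]1` is a six-membered ring of C2, C9, C6, C3, the methylene carbon and the amide-bearing carbon. Its two double bonds are joined through C9-C6. The ester group stays on C6, now a double-bond carbon. The methylene carbon stands beside C3, and the amide-bearing carbon beside C2. That carbon is the one stereocentre left in the ring.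

Counted from the minimum at the reactant end of the path, the energies are electronic, at B3LYP-D3(BJ)/def2-SVP in the gas phase; how far a bond has come is measured by the share made of its change in Wiberg bond order from end to end of the path.

The barrier comes to 30.1 kcal/mol, the reaction energy to -8.4 kcal/mol.

The saddle point has C2-C7 at 1.81 Å (bond order 0.56) and C3-O5 at 2.17 Å (bond order 0.27).

There the two breaking bonds have come 55% of their way on the mean; in its class, 246 steps computed alike, the median is 54% and eight of ten lie between 53% and 55%: this step lies at the upper edge of that span, within a point of its end.

Of these steps the half with a reaction energy of -9.5 kcal/mol or under has its saddle points at a median of 54%, the other half at 54%: within a point of each other: in this class the two halves do not part; this step is of the less downhill half.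

Its class beside two others computed alike, in the order of their median reaction energies; each gives that median and the median of how far the bonds have come at the saddle points: a hydride shift from boron to carbon in the Lewis adduct of a borane and a carbonyl compound, 238 steps: -37.7 kcal/mol, 9%; this step's class, 246 steps: -9.5 kcal/mol, 54%; a cheletropic loss of carbon monoxide from a cyclic ketone to a diene, 389 steps: +28.9 kcal/mol, 58%.

Over the steps of this step's class the bond in C2-C7's place is the further along at the saddle point in 0 of every 100, the one in C3-O5's place in 100; in 0 the two are level or no call can be made; in this step C3-O5 is the further along.

A next step of this step's class has one point to allow for around the class's median: eight of ten or more of its steps keep within that.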